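Note to self on this step: the forecaster saw only the structures, the bonds that change, the level, the medium and what was asked, and every number of the calculation stayed hidden from it.

The reactant is `CC(=O)c1ccc[c:8]([N+:7]#[C-:1])c1` and the product is `CC(=O)c1ccc[c:8]([C:1]#[N:7])c1`. The step drawn here, read from left to right, is a rearrangement of an isocyanide to a nitrile. Both structures carry an acetyl group on a six-membered ring, meta to C8. In the reactant C8 is bonded to N7, and C1 is the terminal atom. In the product C8 is bonded to C1, and N7 is the terminal atom. So C8-N7 breaks and C8-C1 forms, while a carbon-nitrogen triple bond is drawn on both sides.

Start with the forecaster's picture of the saddle. The forecaster reasoned that C8 would let go of N7 and take up C1 while the triple bond stayed essentially intact. It pictured a compact and roughly triangular transition state. C8 would sit over the middle of the unit of C1 and N7 and would be loosely bound to both ends at once. The forecaster reasoned that bond breaking and bond making would happen in the same motion, and it assumed that neither would be far along at the saddle. The forecaster concluded that the transition state would be central because both distances should be comparable. It expected both partial bonds to be stretched well beyond normal single-bond lengths. The forecaster expected C8-C1 to be a little longer than C8-N7.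

The barrier got its own line of thought. The forecaster reasoned that the barrier would be set mainly by two costs: bending the linear arrangement of ring carbon, nitrogen and carbon into the bridged geometry, and losing the strong bond from C8 to N7. Ring substituents should play only a secondary role, in the forecaster's view. The forecaster argued that an acetyl group meta to C8 should neither stabilize the transition state much nor destabilize it strongly. The ring itself might delocalize a little of the electron demand, which the forecaster thought should ease the barrier slightly.

On to the calculation. It locates a saddle point with a single imaginary frequency of 397i cm-1, and the path runs in one stage.

Energies come next, and what follows is electronic energy at ωB97M-V/def2-TZVP on geometries from B3LYP-D3(BJ)/def2-SVP in the gas phase wherever nothing else is named, with each barrier counted from the reactant at its lowest located minimum. The calculation gives a barrier of 37.0 kcal/mol in electronic energy above the reactant at its lowest located minimum at ωB97M-V/def2-TZVP//B3LYP-D3(BJ)/def2-SVP in the gas phase. The blind forecast of 37.0 kcal/mol for the barrier in electronic energy above the reactant at its lowest located minimum at ωB97M-V/def2-TZVP//B3LYP-D3(BJ)/def2-SVP in the gas phase is exactly the calculated value and counts as a hit. For the step as a whole there is a reaction energy in electronic energy between the separate, relaxed molecules of the two sides at ωB97M-V/def2-TZVP//B3LYP-D3(BJ)/def2-SVP in the gas phase that comes to -19.7 kcal/mol.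

Now the geometry, one bond at a time. The breaking bond shows a C8-N7 distance of 1.38 Å at the reactant end of the path and a C8-N7 distance of 1.78 Å at the transition state. The forecast of 1.80 Å for C8-N7 is 0.02 Å longer than the calculated value and counts as a hit. The forming bond has a C8-C1 distance of 1.44 Å at the product end of the path and a C8-C1 distance of 1.64 Å at the transition state. The forecast of 1.86 Å for C8-C1 is 0.22 Å longer than the calculated value. The guess that C8-C1 would be a little longer than C8-N7 does not hold: C8-C1 is the shorter bond at the transition state.

That leaves the look of the transition state, and here by bond order is meant the Wiberg bond order in the IAO basis, by charge the IAO charge, at B3LYP-D3(BJ)/def2-SVP. Charges can go atom by atom. The ring carbon has 0.09 e on C8 at the reactant end of the path and 0.10 e on C8 at the transition state. The nitrogen has -0.10 e on N7 at the reactant end of the path and -0.17 e on N7 at the transition state. The third atom shows -0.07 e on C1 at the reactant end of the path and -0.06 e on C1 at the transition state.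

Then the motion across the saddle: C8-N7 makes up 80% of the stretching of the two forming and breaking bonds in the imaginary mode, and C8-C1 makes up 20% of the stretching of the two forming and breaking bonds in the imaginary mode. The optimised structure has a bond order of 0.69 for C8-C1 at the transition state and a bond order of 0.45 for C8-N7. C8-C1 stands at 62% of its change in bond order, and C8-N7 stands at 59% of its change in bond order. On average the two forming and breaking bonds stand at 61% of their change in bond order. The blind forecast that the transition state would be central does not hold: the transition state is late.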